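Notes for later, on what "the barrier" means for one saddle point. Reading the drawing: `F[Si:9](F)(F)[CH2:2]/[CH:6]=[CH:7]/c1ccncc1>>F[Si:9](F)(F)[C@H:7](c1ccncc1)[CH:6]=[CH2:2]`. On the left, C2 is a methylene carrying the trifluorosilyl group through Si9, and it is joined to C6. C6 is double-bonded to C7, and C7 carries a pyridine ring, bound through the ring carbon opposite the nitrogen. C6 and C7 have one hydrogen each. On the right, Si9 is bonded to C7, which now holds the silyl group, the pyridine ring and one hydrogen and is drawn as a stereocentre. C2 is now the terminal methylene of a vinyl group.

As drawn, from left to right, this step is a 1,3-silyl shift of an allylsilane.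

Si9-C7 forms and Si9-C2 breaks. C2-C6 rises to a double bond and C6-C7 drops to a single bond. The three fluorines stay on silicon and the pyridine ring stays on C7, so the silyl group is the one thing that moves, from one end of the three-carbon chain to the other.

How high is the saddle point above the reactant? Once that height is quoted, what does it become as the kind of energy changes? And where does the path end relative to its start?

Convention for everything below: the level is ωB97M-V/def2-TZVP//B3LYP-D3(BJ)/def2-SVP in the gas phase, the energies are given in electronic energy and a barrier is counted from the reactant at its lowest located minimum, unless something else is named. Bare electronic energy is the starting place, and for this saddle point the calculation finds a 47.0 kcal/mol barrier in electronic energy above the reactant at its lowest located minimum at ωB97M-V/def2-TZVP//B3LYP-D3(BJ)/def2-SVP in the gas phase. Next in line is zero-point energy, and the step then carries a 46.2 kcal/mol barrier in electronic energy with zero-point energy above the reactant at its lowest located minimum at ωB97M-V/def2-TZVP//B3LYP-D3(BJ)/def2-SVP in the gas phase.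

The enthalpy of activation is the enthalpy of the transition state minus the enthalpy of the reactant, with the zero-point energy and the thermal energy of the molecule counted in both. The enthalpy term gives this step a 45.7 kcal/mol barrier in enthalpy above the reactant at its lowest located minimum at ωB97M-V/def2-TZVP//B3LYP-D3(BJ)/def2-SVP in the gas phase.

Free energy, with every mode harmonic, gives a 48.7 kcal/mol barrier in free energy (harmonic, 1 atm) above the reactant at its lowest located minimum at ωB97M-V/def2-TZVP//B3LYP-D3(BJ)/def2-SVP in the gas phase. Treating the low modes separately leads to a 47.6 kcal/mol barrier in free energy (low modes after Grimme, 1 atm) above the reactant at its lowest located minimum at ωB97M-V/def2-TZVP//B3LYP-D3(BJ)/def2-SVP in the gas phase. Last comes the standard state, and the harmonic case then yields a 48.7 kcal/mol barrier in free energy (harmonic, 1 M) above the reactant at its lowest located minimum at ωB97M-V/def2-TZVP//B3LYP-D3(BJ)/def2-SVP in the gas phase. The Grimme case with that standard state yields a 47.6 kcal/mol barrier in free energy (low modes after Grimme, 1 M) above the reactant at its lowest located minimum at ωB97M-V/def2-TZVP//B3LYP-D3(BJ)/def2-SVP in the gas phase.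

The step has a reaction energy that comes to 5.4 kcal/mol in electronic energy between the minima at the two ends of the path at ωB97M-V/def2-TZVP//B3LYP-D3(BJ)/def2-SVP in the gas phase. It also shows a reaction energy that comes to 5.8 kcal/mol in electronic energy between the minima at the two ends of the path at B3LYP-D3(BJ)/def2-SVP in the gas phase.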